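Next to the reacting atoms in `COc1ccc(/[CH:6]=[CH:3]\[CH2:9][N:2]=[N+:1]=[N-:4])cc1>>COc1ccc([C@@H:6]([CH:3]=[CH2:9])[N:4]=[N+:1]=[N-:2])cc1` sit a para-methoxyphenyl group on C6 and an azide on C9. As drawn, from left to right, this step is a [3,3]-sigmatropic shift of an allylic azide (Winstein rearrangement). The reactant is an open-chain allylic azide. C6 and C3 are the two alkene carbons, each with one hydrogen, and the aryl ring on C6 stands cis to the methylene carbon C9 on C3 across that double bond. C9 bears two hydrogens and is joined to the azide through N2. The azide chain runs N2, N1, N4, with the positive charge on N1 and the negative charge on the end atom N4. That end atom is the one that bonds to the far alkene carbon: N4-C6 forms and N2-C9 breaks. C3-C6 drops to a single bond, and C9-C3 rises to a double bond. In the product, C6 is a stereocentre bearing hydrogen, the aryl ring, a new vinyl group and the azide through N4, and N2 is now the free end of the azide. Both barriers are electronic energies in the gas phase, counted from the reactant at its lowest located minimum, on geometries from B3LYP-D3(BJ)/def2-SVP. 28.6 kcal/mol at B3LYP/def2-SVP, 26.0 kcal/mol at B3LYP-D3(BJ)/def2-SVP: this step's barrier moves by -2.6 kcal/mol between the two. Eight of ten of the 71 steps of its class computed alike show a move between -3.1 kcal/mol and -2.0 kcal/mol, with a median of -2.7 kcal/mol: this step lies inside that span. An estimate for a next step of the class computed alike: its barrier at B3LYP/def2-SVP and the class's median on top, 0.7 kcal/mol either way, for the barrier at B3LYP-D3(BJ)/def2-SVP; eight of ten or more of the counted steps bear that out. Left as it stands, this step's 28.6 kcal/mol at B3LYP/def2-SVP lies 2.6 kcal/mol from its barrier at B3LYP-D3(BJ)/def2-SVP; once the median is added the distance is 0.1 kcal/mol (the sum: 25.9 kcal/mol): within the allowance. This step is one of the 71 steps counted.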